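`COc1cccc([C:3]#[N+:6][O-:8])c1.[CH:1]#[CH:2]`

Notes to self. Start from the ring: at the saddle point the reacting atoms form a ring of five atoms, C3, N6, O8, C2 and C1, and the step is written `COc1cccc([C:3]#[N+:6][O-:8])c1.[CH:1]#[CH:2]>>COc1cccc(-[c:3]2[n:6][o:8][cH:2][cH:1]2)c1`. As drawn, from left to right, this step is a 1,3-dipolar cycloaddition of a nitrile oxide to an alkyne.

Reading the left side: `COc1cccc([C:3]#[N+:6][O-:8])c1` has a benzene ring with a methoxy group and, meta to it, the chain of C3, N6 and O8. C3 is triply bonded to N6, N6 carries the formal plus charge and O8 carries the formal minus charge. The partner `[CH:1]#[CH:2]` is C1 and C2 joined by a triple bond, with one hydrogen on each. Two bonds form: C3-C1 and O8-C2. The product `COc1cccc(-[c:3]2[cH:1][cH:2][o:8][n:6]2)c1` then has a five-membered ring, with the methoxyphenyl group on C3 and hydrogens on C1 and C2.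

Where the structures come from: the saddle point and the minima on both sides were optimised at B3LYP-D3(BJ)/def2-SVP, and every other level here is a single point on those geometries.

Open questions for this one saddle point. How high is the barrier at the geometry's own level? What number comes out when the basis set changes and the functional stays? What number comes out at a level that differs in both functional and basis set? And what is the reaction energy at each?

Unless something else is named, an energy here is an electronic energy at B3LYP-D3(BJ)/def2-SVP in the gas phase and a barrier is counted from the separated molecules. Starting there, the step has a 10.2 kcal/mol barrier at B3LYP-D3(BJ)/def2-SVP in the gas phase, in electronic energy, above the separated molecules. Across the whole step the calculation shows a reaction energy of -82.8 kcal/mol at B3LYP-D3(BJ)/def2-SVP in the gas phase, in electronic energy, between the separate, relaxed molecules of the two sides.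

Now the basis set, with the functional kept, as single points on those structures. Here the step has an 8.3 kcal/mol barrier at B3LYP-D3(BJ)/6-31G(d)//B3LYP-D3(BJ)/def2-SVP in the gas phase, in electronic energy, above the separated molecules. In electronic energy in the gas phase, the change from B3LYP-D3(BJ)/def2-SVP to B3LYP-D3(BJ)/6-31G(d)//B3LYP-D3(BJ)/def2-SVP lowers the barrier, counted from the separated molecules, by 1.9 kcal/mol. The whole step comes to a reaction energy of -86.8 kcal/mol at B3LYP-D3(BJ)/6-31G(d)//B3LYP-D3(BJ)/def2-SVP in the gas phase, in electronic energy, between the separate, relaxed molecules of the two sides.

Last, the other functional, which arrives with another basis set as well. This single point yields a 16.1 kcal/mol barrier at ωB97X-D/def2-TZVP//B3LYP-D3(BJ)/def2-SVP in the gas phase, in electronic energy, above the separated molecules. In electronic energy in the gas phase, the change from B3LYP-D3(BJ)/def2-SVP to ωB97X-D/def2-TZVP//B3LYP-D3(BJ)/def2-SVP raises the barrier, counted from the separated molecules, by 5.9 kcal/mol. Across the two sides, the figure is a reaction energy of -83.0 kcal/mol at ωB97X-D/def2-TZVP//B3LYP-D3(BJ)/def2-SVP in the gas phase, in electronic energy, between the separate, relaxed molecules of the two sides.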